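`O=c1o[cH:3][cH:9][cH:4][c:5]1F.FC(F)(F)c1ccc([C:6]#[CH:1])cc1`

What does exchanging the group on C6 of the terminal alkyne, 4-(trifluoromethyl)phenyl against tert-butyl, do to the barrier and to the transition state of its addition across the fluorinated ring?

In `O=c1o[cH:3][cH:9][cH:4][c:5]1F.FC(F)(F)c1ccc([C:6]#[CH:1])cc1>>O=C1O[C@@H:3]2[CH:9]=[CH:4][C@@:5]1(F)[C:6](c1ccc(C(F)(F)F)cc1)=[CH:1]2` two bonds form, C5-C6 and C3-C1, and no bond breaks. The rest is a shift of the multiple bonds: C6-C1 drops from a triple to a double bond, C4-C9 rises to a double bond, and C5-C4 and C9-C3 drop to a single bond. C5 bears the fluorine and stands next to the carbonyl carbon, while C3 bears the ring oxygen. The two alkyne carbons end up as a bridge between these two ring atoms.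

The tert-butyl member, `O=c1o[cH:3][cH:9][cH:4][c:5]1F.CC(C)(C)[C:6]#[CH:1]>>CC(C)(C)[C:6]1=[CH:1][C@@H:3]2OC(=O)[C@@:5]1(F)[CH:4]=[CH:9]2`, differs in one group alone. That group sits on C6, itself an atom that gains a bond, the one to C5. Its neighbour C1 bears hydrogen in both members. What happens to the barrier? Does the exchange touch C5-C6 alone, at its own carbon, or C3-C1 too?

The level is ωB97M-V/def2-TZVP//B3LYP-D3(BJ)/def2-SVP in the gas phase and the energies are given in electronic energy, unless something else is named; a barrier is counted from the separated molecules. In the calculation, from the tert-butyl member to the 4-(trifluoromethyl)phenyl member the barrier in electronic energy above the separated molecules at ωB97M-V/def2-TZVP//B3LYP-D3(BJ)/def2-SVP in the gas phase goes down by 1.4 kcal/mol, from 22.1 kcal/mol to 20.7 kcal/mol.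

Now the two transition states, bond by bond. The varied group stands on C6. The bond to look at next is C5-C6. How long is it in each member? C5-C6 at the transition state of the tert-butyl member, 2.51 Å, is shorter than that bond at the transition state of the 4-(trifluoromethyl)phenyl member, 2.60 Å. How far has it travelled towards the product? By bond order is meant the Wiberg bond order in the IAO basis, at B3LYP-D3(BJ)/def2-SVP. On that measure, the share of its change in bond order that C5-C6 has made at the transition state of the 4-(trifluoromethyl)phenyl member, 18%, is smaller than that at the transition state of the tert-butyl member, 24%.

Then comes C3-C1, the bond at the other alkyne carbon. C3-C1 at the transition state of the 4-(trifluoromethyl)phenyl member, 1.97 Å, is shorter than that bond at the transition state of the tert-butyl member, 2.06 Å. For its bond order, the share of its change in bond order that C3-C1 has made at the transition state of the 4-(trifluoromethyl)phenyl member, 47%, is larger than that at the transition state of the tert-butyl member, 41%.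

Which of the two new bonds has come further within each member? At the transition state of the 4-(trifluoromethyl)phenyl member, C3-C1 is further along than C5-C6. In the other member, at the transition state of the tert-butyl member, C5-C6 is less advanced than C3-C1. As for the place on the path, the transition state is early in both members.

Where does the step end? Both products carry the new bonds at C5 and C3. On the energy of the whole step, the reaction energy in electronic energy between the separate, relaxed molecules of the two sides at ωB97M-V/def2-TZVP//B3LYP-D3(BJ)/def2-SVP in the gas phase for the tert-butyl member, -40.3 kcal/mol, and that for the 4-(trifluoromethyl)phenyl member, -39.6 kcal/mol, are about the same. A second pair of barriers stands beside the first: the barrier in electronic energy above the separated molecules at B3LYP-D3(BJ)/def2-SVP in the gas phase for the tert-butyl member, 16.1 kcal/mol, is higher than that for the 4-(trifluoromethyl)phenyl member, 14.1 kcal/mol.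

Does the barrier go along with a distance at the transition state in this pair?

In this pair the lower barrier in electronic energy above the separated molecules at ωB97M-V/def2-TZVP//B3LYP-D3(BJ)/def2-SVP in the gas phase goes with the shorter C3-C1 distance at the transition state.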